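How does this ring open, `COC(OC)[C@@:7]1(F)[CH:6]=[CH:1][C:3]1=O>>COC(OC)/[C:7](F)=[CH:6]/[CH:1]=[C:3]=O`, and how high is its barrier?

Begin with the bonds. C3-C7 breaks, and it is the one bond that breaks outright. C3-C1 rises to a double bond, C6-C7 rises to a double bond, and C1-C6 drops to a single bond. No new bond forms between atoms that were apart.

Now read the drawing slowly, atom by atom. The reactant is a four-membered ring ketone with a double bond in the ring. C3 carries the carbonyl oxygen and is joined in the ring to C1 and to C7. C1 and C6 each carry one hydrogen and share the ring double bond. C7 carries the fluorine and the dimethoxymethyl group, and it is joined to C6 and to C3. Those four neighbours all differ, and the drawing gives that carbon a fixed configuration. Walk round the ring and you meet C3-C1, C1-C6, C6-C7 and C3-C7: every ring bond is one of the bonds that change.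

The product as drawn has no ring. Its four former ring carbons stand in an open chain, in the sequence C7, C6, C1, C3. C3 has two neighbours, C1 and the oxygen, with a double bond to each, and this ketene unit ends the chain. C7 has three neighbours, and its configuration as a stereocentre is gone. As drawn, the dimethoxymethyl group lies trans to C1 across C6-C7, and the fluorine lies cis to C1.

The structures tell us what has to change; the height of the barrier takes a calculation.

No structure was relaxed in a solvent: each number there rests on single points at the gas-phase geometries and is set against the gas phase; energies are electronic, at B3LYP-D3(BJ)/def2-SVP, the barrier counted from the minimum at the reactant end of the path; 0.5 kcal/mol or less counts as about the same.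

For this ring opening the calculation gives a barrier of 33.0 kcal/mol in the gas phase.

That saddle point links the closed ring at one end of the path to the open chain at the other.

The conductor-like model raises the barrier by 1.6 kcal/mol in acetonitrile and raises it by 0.9 kcal/mol in toluene.

Both oxygens of the dimethoxymethyl group stand outside the ring as drawn.

SMD raises the barrier by 2.0 kcal/mol in acetonitrile and raises it by 1.2 kcal/mol in toluene.

The conductor-like model and SMD lie within 0.5 kcal/mol of each other in the barrier, for each solvent.

By charge is meant the IAO charge.

The labelled atoms are the four ring carbons as drawn, C3 with the carbonyl oxygen, C1 and C6 of the ring double bond, and C7 with the fluorine; at them C3-C7 breaks, C3-C1 and C6-C7 rise to double bonds, and C1-C6 drops to a single bond.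

At the transition state the labelled atoms bear about as much charge, signs aside, as at the reactant end of the path.

In every 100 steps computed alike whose labelled atoms bear about as much charge, signs aside, at the transition state, acetonitrile in the conductor-like model lowers the barrier in 51, raises it in 16 and leaves it about the same in 33: this step belongs to the 16 with the higher barrier; in SMD acetonitrile raises this step's barrier.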